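Two bonds have to be made in `CC(=O)[CH:1]=[N+:8]=[N-:7].COC(OC)[C:6](C)=[CH2:5]>>COC(OC)[C@@:6]1(C)[N:7]=[N:8][C@H:1](C(C)=O)[CH2:5]1`: C1-C5 and N7-C6. No bond is drawn as breaking outright. C1-N8 drops to a single bond, and C5-C6 drops to a single bond.

On the left stand two molecules. In one, C1 carries a hydrogen and a carbonyl group that bears a methyl group. C1 is doubly bonded to N8, which has the formal positive charge, and N8 is doubly bonded to N7, which has the formal negative charge. In the other, C5 is a methylene end, doubly bonded to C6, and C6 carries a methyl group and the carbon that holds the two methoxy groups.

On the right the two molecules are one. C6, N7, N8, C1 and C5 make a ring of five atoms, and the ring as drawn holds a double bond between N7 and N8. Neither nitrogen has a formal charge there. The carbonyl group and the two methoxy groups stand outside the ring.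

The step drawn here, read from left to right, is a 1,3-dipolar cycloaddition of a diazo compound to an alkene.

Now the path, from the reactant end to the product end. Throughout, unless something else is named, barriers are counted from the complex of the two partners and given in electronic energy, in the gas phase, at B3LYP-D3(BJ)/def2-SVP. Here, by bond order is meant the Wiberg bond order in the IAO basis. The atoms to look at are C1 and C5 in one pair, N7 and C6 in the other. 5% into the stretch of the path in which the bonds change, the electronic energy at B3LYP-D3(BJ)/def2-SVP in the gas phase stands at 11.4 kcal/mol above the complex of the two partners; C1-C5 is 2.59 Å long (bond order 0.07), N7-C6 is 2.54 Å long (0.06).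

Where on the path does the transition state lie? The transition state comes at 38% of the stretch of the path in which the bonds change.

How high does the energy stand at that point? The calculation gives a barrier of 20.0 kcal/mol at B3LYP-D3(BJ)/def2-SVP in the gas phase, in electronic energy, above the complex of the two partners. Beside it stands a barrier of 22.2 kcal/mol at ωB97M-V/def2-TZVP//B3LYP-D3(BJ)/def2-SVP in the gas phase, in electronic energy, above the complex of the two partners.

How far have the two forming bonds come at the transition state? At the transition state the two forming bonds stand, on average, at 34% of their change in bond order; under 40% counts as early and over 60% as late, so it is early; the per cent of the stretch measures something else, the place on the way. The path has a single stage.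

On the descent, the bonds to look at are again C1-C5 and N7-C6. 77% into the stretch of the path in which the bonds change, the electronic energy at B3LYP-D3(BJ)/def2-SVP in the gas phase stands at 0.2 kcal/mol below the complex of the two partners; C1-C5 is 1.73 Å long (bond order 0.87), N7-C6 is 1.89 Å long (0.72). From the point at 77% of that stretch the energy has 21.8 kcal/mol yet to fall to the minimum at the product end of the path. The step as drawn has a -22.0 kcal/mol reaction energy at B3LYP-D3(BJ)/def2-SVP in the gas phase, in electronic energy, between the minima at the two ends of the path. With the geometries unchanged, a better level, ωB97M-V/def2-TZVP, gives this step a reaction energy of -29.5 kcal/mol.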